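`C/[N:9]=[C:7](\C1CC1)[N-:8][N+:4]#[C:6]C1CCC1`

How much does it cost the imine nitrogen N9 to bond to C6 and shut the ring? The step as drawn is `C/[N:9]=[C:7](\C1CC1)[N-:8][N+:4]#[C:6]C1CCC1>>C[n:9]1[c:7](C2CC2)[n:8][n:4][c:6]1C1CCC1`. As drawn, from left to right, this step is a ring closure of an N-imidoyl nitrile imine to a 4H-1,2,4-triazole.

Start with the left side. N9 carries a methyl group and is double-bonded to C7. C7 carries a cyclopropyl ring and is joined to N8, which bears the formal negative charge. N8 is joined to N4, which bears the formal positive charge, and N4 is triple-bonded to C6, which carries a cyclobutyl ring. On the right side, N9, C7, N8, N4 and C6 make up a five-membered ring. C6-N9 is the new bond, and no bond breaks as drawn. The drawing also rearranges what is already there: C7-N9 drops to a single bond, N8-C7 rises to a double bond, and C6-N4 goes from a triple bond to a double bond.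

That leaves several open questions. How close are N9 and C6 at the transition state? How far have the bonds of the chain moved by then? Does charge pass between the two ends as they meet?

For the bonding, by bond order is meant the Wiberg bond order in the IAO basis, by charge the IAO charge, at B3LYP-D3(BJ)/def2-SVP. The optimised saddle point has C6-N9 at 2.52 Å at the transition state, set against C6-N9 at 1.38 Å at the product end of the path. The new link appears as C6-N9 with a bond order of 0.17 at the transition state, and C6-N9 has made 10% of its change in bond order. The bonds of the chain show N8-C7 with a bond order of 1.14, C6-N4 with a bond order of 2.25 and C7-N9 with a bond order of 1.70. As for the place on the path, the transition state is early.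

Now the two ends of the new bond. The nitrogen end carries -0.38 e on N9 at the reactant end of the path, then -0.36 e on N9 at the transition state. The carbon end carries 0.06 e on C6 at the reactant end of the path, then 0.12 e on C6 at the transition state.

That brings us to the price of closing the ring, and to where the step ends. Here the level is ωB97X-D/def2-SVP//B3LYP-D3(BJ)/def2-SVP in the gas phase, energies are told in electronic energy and a barrier is measured from the reactant at its lowest located minimum, save where something else is named. The calculation gives a 4.9 kcal/mol barrier in electronic energy above the reactant at its lowest located minimum at ωB97X-D/def2-SVP//B3LYP-D3(BJ)/def2-SVP in the gas phase. The step ends with a reaction energy of -63.9 kcal/mol in electronic energy between the reactant and the product, each at its lowest located minimum at ωB97X-D/def2-SVP//B3LYP-D3(BJ)/def2-SVP in the gas phase.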